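The forecaster could see the two structures, the bonds that change, the level and the medium, and it could see no number from the calculation. The reaction as drawn is `C1CC1/[CH:7]=[CH:5]/[CH:4]=[CH2:8].O=C[C:2](Cl)=[CH2:9]>>O=C[C@:2]1(Cl)[CH2:8][CH:4]=[CH:5][C@@H:7](C2CC2)[CH2:9]1`. As drawn, from left to right, this step is a Diels-Alder reaction. Partner A is `[CH2:8]=[CH:4]/[CH:5]=[CH:7]/C1CC1`, which bears C4, C5, C7 and C8, and partner B is `[CH2:9]=[C:2](Cl)C=O`, which bears C2 and C9.

What do the drawn structures show? Two bonds form, C8-C2 and C7-C9, and a ring of six carbon atoms closes. C4-C5 rises to a double bond, while C8-C4, C5-C7 and C2-C9 each drop to a single bond. C7 bears the cyclopropyl group, C2 bears the chlorine and the formyl group, and C9 is a methylene end.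

What could be reasoned about the height of the climb? The forecaster reasoned that the aldehyde group and the chlorine would pull density from the double bond of partner B. The forecaster judged the cyclopropyl group on partner A to be a mild donor. The forecaster concluded that this pairing should be electronically favourable. The forecaster reasoned from there toward a value for the barrier.

And the two forming bonds? The forecaster reasoned that C9 should accept electrons most readily as the bare terminal carbon. The forecaster expected C7-C9 to be the more advanced bond for that reason. C2 was thought to be the less electrophilic end. The forecaster expected C8-C2 to lag behind and to be the longer of the two.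

Where on the path should the transition state stand? The forecaster reasoned that both forming bonds would still be long there. The forecaster concluded that the transition state would sit on the early side of the path.

How high is the climb in the calculation? The level is ωB97M-V/def2-TZVP//B3LYP-D3(BJ)/def2-SVP in the gas phase, the energies are given in electronic energy and a barrier is counted from the separated molecules, unless something else is named. The step comes out with a 16.3 kcal/mol barrier in electronic energy above the separated molecules at ωB97M-V/def2-TZVP//B3LYP-D3(BJ)/def2-SVP in the gas phase. The blind forecast of 16.5 kcal/mol for the barrier in electronic energy above the separated molecules at ωB97M-V/def2-TZVP//B3LYP-D3(BJ)/def2-SVP in the gas phase lies 0.2 kcal/mol over the calculated value and counts as a hit.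

Which pair of frontier orbitals lies closer across the two partners? The gap from the HOMO of partner A to the LUMO of partner B at B3LYP-D3(BJ)/def2-SVP, 3.6 eV, is smaller than the gap from the HOMO of partner B to the LUMO of partner A at B3LYP-D3(BJ)/def2-SVP, 6.8 eV. What separates the product from the two partners? The calculation arrives at a reaction energy of -46.9 kcal/mol in electronic energy between the separate, relaxed molecules of the two sides at ωB97M-V/def2-TZVP//B3LYP-D3(BJ)/def2-SVP in the gas phase.

Now the geometry of the saddle point. The optimised structure has C7-C9 measuring 2.06 Å at the transition state. The forecast of 2.20 Å for C7-C9 is 0.14 Å longer than the calculated value and counts as a hit. At the other end of partner A, the structure has C8-C2 measuring 2.46 Å. The forecast of 2.42 Å for C8-C2 is 0.04 Å shorter than the calculated value and counts as a hit. The path ends with C8-C2 measuring 1.54 Å at the product end of the path and C7-C9 measuring 1.55 Å.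

One question remains, and it needs a yardstick for bonds. By bond order is meant the Wiberg bond order in the IAO basis, by charge the IAO charge, at B3LYP-D3(BJ)/def2-SVP. How far along the path does the saddle point stand? The forming bonds there show a C7-C9 bond order of 0.47 at the transition state and a C8-C2 bond order of 0.25. Within partner A, the same structure carries a C4-C5 bond order of 1.39, a C8-C4 bond order of 1.54 and a C5-C7 bond order of 1.38. On partner B there is a C2-C9 bond order of 1.40. The two forming bonds have made 36% of their change in bond order on average. The blind forecast that the transition state would be early holds: this is an early transition state.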